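Before anything is claimed about this step, what do the drawn structures actually show? In `CN(C)[CH:3]([CH3:7])[CH3:4]`, C3 carries a dimethylamino group, a hydrogen and two methyl carbons, C7 and C4, and H4 is one of the hydrogens on C4. In `N[CH:9]=[O:2]`, C9 carries an amino group and a hydrogen and is double-bonded to O2. The reaction as drawn is `N[CH:9]=[O:2].CN(C)[CH:3]([CH3:7])[CH3:4]>>CN(C)[CH:3]=[CH2:4].N[CH:9]([OH:2])[CH3:7]`.

Which bonds must change? Reading the two sides against each other, C7 moves from C3 to C9, and H4 moves from C4 to O2. So C9-C7 forms and C7-C3 breaks, O2-H4 forms and H4-C4 breaks, C3-C4 rises to a double bond and C9-O2 drops to a single bond. The ring of the transition state holds six atoms: C9, C7, C3, C4, H4 and O2.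

What should one expect from the structures alone? The forecaster reasoned that the carbon transfer would be the difficult part. It argued that a methyl carbon held by a saturated single bond would have to be pried off C3 and pushed onto C9. The forecaster thought that the dimethylamino group would help, with positive charge on C3 shared with the nitrogen as C7 departs. Breaking C7-C3 should therefore run ahead of forming C9-C7. The forecaster expected C9 to accept the methyl late. It reasoned that O2 would become basic enough to pull H4 from C4 only once C9 had been attacked. The forecaster concluded that the hydrogen would wait for the heavy atoms, and that the path would run in two stages. The transition state should sit in the middle of the path. The forecaster argued that the height of the barrier would come from dragging a saturated methyl between two carbons against a deactivated formamide carbonyl.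

What has to be known, then? Where the atoms stand, how high the climb is, and in what sequence the bonds go. The terms come first. What follows is electronic energy at B3LYP-D3(BJ)/def2-SVP in the gas phase wherever nothing else is named, with each barrier counted from the complex of the two partners. As for the bonds, the bond orders are of Wiberg's kind, in the IAO basis and the charges are IAO charges.

What do the four bonds that form or break look like near the start of the stretch in which they change? 2% into the stretch of the path in which the bonds change, the electronic energy at B3LYP-D3(BJ)/def2-SVP in the gas phase stands at 42.9 kcal/mol above the complex of the two partners; C9-C7 is 2.61 Å long (bond order 0.02), O2-H4 is 2.16 Å long (0.02), C7-C3 is 1.98 Å long (0.82), H4-C4 is 1.10 Å long (0.94).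

Where, then, does the transition state lie? The transition state comes at 53% of the stretch of the path in which the bonds change. A place on the path still needs checking against the bonds themselves. What stands at that point? C7-C3 is further along than C9-C7 at the transition state, and at the transition state, C9-C7 is further along than H4-C4. The blind forecast that the transition state would be central does not hold: judged by how far the bond changes have come, the transition state is early.

How high is that point? The climb comes out as a 79.3 kcal/mol barrier in electronic energy above the complex of the two partners at B3LYP-D3(BJ)/def2-SVP in the gas phase. Beside it stands an 84.3 kcal/mol barrier in electronic energy above the complex of the two partners at ωB97M-V/def2-TZVP//B3LYP-D3(BJ)/def2-SVP in the gas phase. On the height of the climb, the blind forecast of 65.0 kcal/mol for the barrier in electronic energy above the complex of the two partners at B3LYP-D3(BJ)/def2-SVP in the gas phase was 14.3 kcal/mol too low.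

Do the bonds change together or one after the other? Start with the carbon that moves. C7-C3 is half changed at 32% of the stretch of the path in which the bonds change, and C9-C7 is half changed at 52% of that stretch. The blind forecast that C7-C3 would change before C9-C7 along the path holds: along the path C7-C3 changes before C9-C7.

Now the hydrogen that moves. H4-C4 is half changed at 88% of the stretch of the path in which the bonds change, and O2-H4 is half changed at 89% of that stretch. Along the path H4-C4 and O2-H4 change together, and along the path C7-C3 changes before H4-C4. As to the shape of the path, the blind forecast that the path would run in two stages does not hold: along the path the bonds change in one stage.

One more look is due, beyond the transition state. What do the same four bonds show there? 76% into the stretch of the path in which the bonds change, the electronic energy at B3LYP-D3(BJ)/def2-SVP in the gas phase stands at 68.8 kcal/mol above the complex of the two partners; C9-C7 is 1.67 Å long (bond order 0.89), O2-H4 is 1.67 Å long (0.17), C7-C3 is 2.82 Å long (0.04), H4-C4 is 1.17 Å long (0.72). At 76% of that stretch the path is not yet at its end: the energy there lies 45.8 kcal/mol above the minimum at the product end of the path. The calculation gives a reaction energy in electronic energy between the minima at the two ends of the path at B3LYP-D3(BJ)/def2-SVP in the gas phase that comes to 23.0 kcal/mol.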